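Notes to self on the ring opening of `CN1[N:7]2[N:5]=[N:8][C:1]12O` to `Cn1[n:7][n:5][n:8][c:1]1O`.

Start with what sits where. C1 carries the hydroxyl group and is bonded to three nitrogens: N7, N8 and the nitrogen that bears the methyl group. That methyl-bearing nitrogen, N7 and C1 make up a three-membered ring. N7, N5, N8 and C1 make up a second small ring, which shares the C1-N7 edge with the other one and holds the double bond drawn between N5 and N8. In the product C1-N7 breaks, so the two small rings merge into one five-membered ring that runs through C1, the methyl-bearing nitrogen, N7, N5 and N8. The hydroxyl group stays on C1 and the methyl group stays on its nitrogen. No atom moves to a new neighbour.

What would one expect from the drawing alone? The forecaster reasoned that opening the three-membered ring and reaching a fully conjugated five-membered ring should both push the step toward product. It thought the hydroxyl oxygen would feed electron density to C1 as the bond stretches, and that the nitrogen ring would take up the electrons of the breaking bond. The forecaster argued that the heavy atoms would only need to flatten, so the path should be smooth and run in one stage. A strongly product-favouring step should have an early transition state, with the breaking bond stretched only slightly, and the barrier was expected to be low.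

Now the path itself, with two conventions up front. On the energies: unless something else is named, an energy here is an electronic energy at B3LYP-D3(BJ)/def2-SVP in the gas phase, and a barrier is counted from the minimum at the reactant end of the path. On the bonding numbers: bond orders are Wiberg bond orders in the IAO basis and charges are IAO charges.

The thing to watch throughout is the shared edge of the two small rings. Near the reactant end, at 7% of the stretch of the path in which the bonds change the electronic energy at B3LYP-D3(BJ)/def2-SVP in the gas phase is 3.8 kcal/mol above the minimum at the reactant end of the path, with C1-N7 at 1.54 Å (bond order 0.83). Next I look at the same bond close to the top of the profile, where at 51% of that stretch the energy is 10.8 kcal/mol, with C1-N7 at 1.76 Å (bond order 0.50). Where does the saddle point sit on this scale? In the calculation, the transition state lies at 48% of the stretch of the path in which the bonds change.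

As for the height of the climb, the path's own level gives a 10.9 kcal/mol barrier in electronic energy above the minimum at the reactant end of the path at B3LYP-D3(BJ)/def2-SVP in the gas phase. The single-point refinement on the same geometries comes out as a 12.7 kcal/mol barrier in electronic energy above the minimum at the reactant end of the path at ωB97M-V/def2-TZVP//B3LYP-D3(BJ)/def2-SVP in the gas phase.

That leaves the three verdicts. Barrier height: the blind forecast of 9.0 kcal/mol for the barrier in electronic energy above the minimum at the reactant end of the path at B3LYP-D3(BJ)/def2-SVP in the gas phase was 1.9 kcal/mol too low, which counts as a hit. The blind forecast that the transition state would be early does not hold: judged by how far the bond changes have come, the transition state is central. On the number of stages, the forecast that the path would run in one stage holds: the path has a single stage.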